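On seeing the structures, the forecaster thought of an acyl group wandering from carbon to oxygen inside one molecule. Let us put the reaction on the board so that we all look at the same atoms: `C[C:5](=[O:6])[NH:4][CH2:3][C:9](N)=O>>C/[C:5]([O:6][C:9](N)=O)=[NH+:4]/[CH2-:3]`. The starting material is `CC(=O)NCC(N)=O`, and what comes out is `[CH2-]/[NH+]=C(/C)OC(N)=O`.

We read the drawing before anything else. C9 is the carbamoyl carbon, and it is bonded to the methylene carbon C3. O6 is the oxygen of the acetamide carbonyl group. The C3-C9 bond breaks. The C9-O6 bond forms. The reacting atoms C3, N4, C5, O6 and C9 make up a ring of five atoms at the transition state. In the product as drawn, C3 carries a formal negative charge and N4 a formal positive one.

Now the forecast, step by step. The forecaster pictured the electron pair of the breaking bond staying on the methylene carbon. It reasoned that the nitrogen lone pair would push toward the neighbouring carbon, so that the nitrogen would become an iminium centre. The forecaster argued that a carbanion on a plain methylene would have nothing strong to lean on. It held that separating charge with nothing around the molecule to help should be costly. The forecaster judged that the migrating carbon would have to carry partial bonds to a carbon and to an oxygen in a small ring, and it expected this to cost energy as well. From all this the forecaster concluded that the step should run against a heavy energy bill. It expected the barrier to lie somewhat above that bill. The forecaster inferred that the transition state should look like the product. The old carbon-carbon bond was expected to be well stretched, and the new carbon-oxygen bond was expected to be already fairly short. The forecaster thought that the carbanion and iminium character would be largely developed there.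

We turn to the geometry that the calculation gives. The bond to be given up starts with a C3-C9 distance of 1.53 Å at the reactant end of the path. At the saddle point the calculation places C9-O6 at 1.55 Å and C3-C9 at 2.39 Å at the transition state. For the new bond, the end of the road is a C9-O6 distance of 1.38 Å at the product end of the path.

How far along are the two bonds in electronic terms? A word on definitions: by bond order is meant the Wiberg bond order in the IAO basis, by charge the IAO charge, at B3LYP-D3(BJ)/def2-SVP. With that settled, the calculation gives a bond order of 0.68 for C9-O6 at the transition state and a bond order of 0.25 for C3-C9. Expressed as progress, the two forming and breaking bonds have made 73% of their change in bond order on average. On their relation to each other, at the transition state, C3-C9 and C9-O6 are about equally far along. As for the course of the whole event, along the path the bonds change in one stage.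

What about the charge on the methylene carbon? The calculation finds a charge of -0.19 e on C3 at the reactant end of the path, and then a charge of -0.47 e on C3 at the transition state.

Now we need energies, and a convention for them: barriers are counted from the minimum at the reactant end of the path; unless something else is named they are given in electronic energy, in the gas phase, at ωB97M-V/def2-TZVP//B3LYP-D3(BJ)/def2-SVP. The calculation gives a 73.4 kcal/mol barrier in electronic energy above the minimum at the reactant end of the path at ωB97M-V/def2-TZVP//B3LYP-D3(BJ)/def2-SVP in the gas phase. For the step as a whole it gives a reaction energy of 61.1 kcal/mol in electronic energy between the minima at the two ends of the path at ωB97M-V/def2-TZVP//B3LYP-D3(BJ)/def2-SVP in the gas phase.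

That leaves us to go through the guesses one at a time. On the look of the saddle point, the blind forecast that the transition state would be late holds: the saddle point is late. On the new bond, the blind forecast of 1.95 Å for C9-O6 at the transition state came out 0.40 Å too long. On the old bond, the forecast of 2.15 Å for C3-C9 came out 0.24 Å too short. On the height of the climb, the blind forecast of 52.0 kcal/mol for the barrier in electronic energy above the minimum at the reactant end of the path at ωB97M-V/def2-TZVP//B3LYP-D3(BJ)/def2-SVP in the gas phase came out 21.4 kcal/mol too low.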